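The bonds come first, and they are read from this step: `[Rh+:3]<-1<-2<-3<-4([N:2](C(=O)c5ncn([cH:5]5)-c5ccc(N6CCCC6)c(C#N)c5)OC)(<-[c]5([c]1(C)[c-]4([c]2([c]35C)C)C)C)[O:1]C(=[O:6])C>>[Rh+:3]<-1<-2<-3<-45(<-[c-]6(C)[c]1(C)[c]4([c]3([c]62C)C)C)(<-[O:1]=C(C)[OH:6])[N:2](OC)C(c1[c:5]5n(-c2ccc(c(c2)C#N)N2CCCC2)cn1)=O`. By the drawing, Rh3-C5 and H5-O6 form, and C5-H5 breaks. The step is a carbon-hydrogen cleavage at rhodium in which a bound carboxylate takes the hydrogen. In the starting complex Rh3 carries pentamethylcyclopentadienyl and acetate. The metal also holds N2, an amide nitrogen with a methoxy group. The charges drawn on the metal and on its ring cancel, and the complex is neutral. The neural network potential OrbMol v2 yielded both geometries and energies.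

The amide carbonyl sits on an imidazole carbon next to C5, and C5 carries H5. The imidazole nitrogen beside C5 bears a benzene ring with a nitrile and a pyrrolidine. The acetate holds the metal through O1, while O6 stands free of it. In the end structure, acetic acid stays on Rh3 through O1 and carries the former H5 on O6. A new ring now runs through Rh3, N2, the amide carbon, the imidazole carbon and C5.

The drawing leaves several matters open. Where does C5 stand before any bond is drawn? At the start C5 touches Rh3, although the drawing gives no bond. How far has each bond travelled at the transition state? At the transition state Rh3-C5 stands at 2.17 Å; it is 2.50 Å in the reactant form and 2.03 Å in the product form. C5-H5 goes from 1.08 Å in the reactant form to 1.35 Å at the saddle point. H5-O6 passes from 1.27 Å at the saddle point to 0.99 Å in the product form. Does H5 pass in a straight line between C5 and O6? The angle C5-H5-O6 measures 175° in the transition state. Do the two anchors on the metal hold? Rh3-N2 is 2.04 Å in the reactant form, 2.05 Å in the transition structure and 2.05 Å in the product form. In the reactant form Rh3-O1 is 2.07 Å, at the transition state 2.13 Å, in the product form 2.19 Å. What shape does the metal impose on the new ring? The angle N2-Rh3-C5 is 78° at the saddle point and 77° in the product form, and at the saddle point the angle O1-Rh3-C5 comes to 95°.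

The energies remain. OrbMol v2 imitates ωB97M-V/def2-TZVPD, and a small network taught at this level on like steps corrected its electronic energies. The electronic energies contain no zero-point energy, while a hydrogen moves in this step. Gas-phase electronic energy is meant, counted from the starting minimum. The step demands a climb of 15.1 kcal/mol to the saddle point. The path was traced from one initial conformer. The end lies 2.1 kcal/mol above the start, which leaves 13.0 kcal/mol for the reverse step. Opening the carboxylate chelate comes before this step and is not in the barrier. The other steps of the cycle were not calculated.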